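Which bonds have to change when `COC(OC)[C:1]1=[CH:6][S:9][C@H:2]1C>>COC(OC)/[C:1]([CH:6]=[S:9])=[CH:2]\C` takes place as drawn?

The bond that has to break is S9-C2, and every atom pair bonded in the product is already bonded in the reactant.

As drawn, from left to right, this step is a four-electron ring opening of a 2H-thiete.

The reactant is a four-membered ring of three carbons and one sulfur, with one carbon-carbon double bond inside the ring. The ring carbon C2 is a stereocentre: it carries a methyl group and a hydrogen beside its bonds to S9 and C1. C1 carries a dimethoxymethyl group, a carbon bearing two methoxy groups. Once S9-C2 is gone, the sulfur is attached through C6 alone and the ring is open. S9-C6 rises to a double bond. C1-C2 rises to a double bond. C6-C1 drops to a single bond. The product is an open chain, an unsaturated thioaldehyde with C6 as the thioaldehyde carbon. The stereocentre at C2 is gone from the drawing, and in its place the product has a defined alkene geometry, with the methyl group on C2 drawn trans to C6 across C1-C2.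

A reaction energy here is the product side's energy less the reactant side's, taken between the reactant and the product, each at its lowest located minimum; in this class one molecule becomes another; everything here is at B3LYP-D3(BJ)/def2-SVP in the gas phase, the geometries and harmonic frequencies too; free energies are for ideal gases at 298.15 K, each species at 1 atm. The correction of this step is -1.3 kcal/mol: its reaction energy is -7.7 kcal/mol in electronic energy and -9.0 kcal/mol in free energy. The entropy term alone comes to -1.3 kcal/mol: as many molecules leave as entered, and what changes is mostly vibration. Over all 14,077 computed steps in which one molecule becomes another, whatever their class, none larger than 26 non-hydrogen atoms, the correction has a median of 0.0 kcal/mol, and four in five lie between -1.7 kcal/mol and +2.8 kcal/mol; where no class is known, nothing is added to the electronic reaction energy; keep a margin of 2.8 kcal/mol. In this class by itself 52 steps are counted: a median correction of -0.9 kcal/mol, with four in five from -1.5 kcal/mol to -0.2 kcal/mol; this step's own correction lies inside that range. The reaction energy in free energy of a further step of this class is estimated by its electronic reaction energy less 0.9 kcal/mol, the margin being 0.7 kcal/mol (how far that range reaches from its median); what the margin covers is the correction's spread, not the error of a reaction energy. Here the rule by the count of molecules leaves -7.7 kcal/mol as it stands, and the calculation gives -9.0 kcal/mol: a gap of 1.3 kcal/mol, inside that rule's margin of 2.8 kcal/mol. With the class's median instead, -7.7 kcal/mol less 0.9 kcal/mol makes -8.6 kcal/mol, 0.4 kcal/mol away from the computed -9.0 kcal/mol, inside the class's margin of 0.7 kcal/mol; of the two the class's rule lands nearer.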